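A: Start with what sits on the reacting atoms in `[H]/N=[C:7]1\[NH:2][CH:6]1/[CH:1]=N/[H]>>[H]/N=[CH:1]/[NH:2][CH:6]=[C:7]=N`. On the left, C7, N2 and C6 make a three-membered ring. C7 carries an exocyclic imine, N2 carries one hydrogen, and C6 carries one hydrogen and the side chain that begins at C1, a carbon doubly bonded to its own imine nitrogen.

B: And on the right?

A: The ring is gone. N2 holds C1 and C6, C1 keeps its imine nitrogen, and C6 and C7 stand in a chain of cumulated double bonds that ends at the nitrogen that C7 carried from the start.

B: So which bonds have to change?

A: N2-C1 forms. C6-C1 breaks, and N2-C7 breaks. C6-C7 rises to a double bond. Read as a whole, C1 moves from C6 to N2, and the ring opens.

B: What would one expect from the structures alone, with no calculation at hand?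

A: The forecaster reasoned that the ring bond N2-C7 would go first. It expected the exocyclic imine on C7 to help C6-C7 gain double-bond character once N2-C7 stretched. N2 should then take up electron density and receive C1. The forecaster thought the imine nitrogen on C1 would help C1 slide across.

B: So a sequence of events?

A: The forecaster pictured two stages through one transition state, ring opening and then migration of C1. It expected the cleavage of C6-C1 and the formation of N2-C1 to be completed past the saddle point.

B: Where would that put the saddle point, and what would it cost?

A: The forecaster judged that the saddle point would sit roughly midway in geometry. It thought opening the small ring with a shift of carbon to nitrogen would be costly. It reasoned that the product would exert a strong pull. It expected a barrier set by that balance of cost and pull.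

B: Then follow the path. From where do we count?

A: Barriers are counted from the minimum at the reactant end of the path; unless something else is named they are given in electronic energy, in the gas phase, at B3LYP-D3(BJ)/def2-SVP. Charges are IAO charges and bond orders are Wiberg bond orders in the IAO basis.

B: Which atoms do we look at on the way?

A: N2 and C1, the pair that must end up bonded, and the two bonds that must break, C6-C1 and N2-C7. At 3% of the stretch of the path in which the bonds change the electronic energy at B3LYP-D3(BJ)/def2-SVP in the gas phase is 30.5 kcal/mol above the minimum at the reactant end of the path, with N2-C1 at 1.98 Å (bond order 0.13), C6-C1 at 1.52 Å (0.98), N2-C7 at 1.40 Å (1.02).

B: Now the summit. Where on the stretch does it lie, and how high is it?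

A: The transition state comes at 29% of the stretch of the path in which the bonds change. The climb comes out as a barrier of 70.4 kcal/mol in electronic energy above the minimum at the reactant end of the path at B3LYP-D3(BJ)/def2-SVP in the gas phase. Beside it stands a barrier of 68.8 kcal/mol in electronic energy above the minimum at the reactant end of the path at ωB97M-V/def2-TZVP//B3LYP-D3(BJ)/def2-SVP in the gas phase. The blind forecast of 40.0 kcal/mol for the barrier in electronic energy above the minimum at the reactant end of the path at B3LYP-D3(BJ)/def2-SVP in the gas phase came out 30.4 kcal/mol too low.

B: And its position?

A: The blind forecast that the transition state would be central holds: judged by how far the bond changes have come, the transition state is central.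

B: Now the two bonds that break. How do they run against each other?

A: C6-C1 is half changed at 32% of the stretch of the path in which the bonds change. N2-C7 is half changed at 64% of that stretch. The blind forecast that N2-C7 would change before C6-C1 along the path does not hold: along the path N2-C7 lags behind C6-C1.

B: And N2-C7 against the new bond?

A: N2-C1 is half changed at 26% of the stretch of the path in which the bonds change. Along the path N2-C7 lags behind N2-C1.

B: How is the path built, then, in stages?

A: The blind forecast that the path would run in two stages does not hold: the path has a single stage.

B: What is there to look at past the saddle point?

A: The distance C6-C1, and what remains between N2 and C7. At 75% of the stretch of the path in which the bonds change the electronic energy at B3LYP-D3(BJ)/def2-SVP in the gas phase is 36.8 kcal/mol above the minimum at the reactant end of the path, with N2-C1 at 1.42 Å (bond order 0.99), C6-C1 at 2.35 Å (0.04), N2-C7 at 1.80 Å (0.40). The point at 75% of that stretch is not the path's end: its energy stands 55.7 kcal/mol above the minimum at the product end of the path. The calculation gives a reaction energy in electronic energy between the minima at the two ends of the path at B3LYP-D3(BJ)/def2-SVP in the gas phase that comes to -18.9 kcal/mol.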